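`C1CC1[C:6](C1CC1)([C:9]#[N:1])[SiH3:3]`

C6 carries two cyclopropyl rings, a silyl group and a cyano group. The silicon of that silyl group is Si3, and the cyano group is C9 triple-bonded to N1. The step as drawn is `C1CC1[C:6](C1CC1)([C:9]#[N:1])[SiH3:3]>>C1CC1[C:6](C1CC1)=[C:9]=[N:1][SiH3:3]`. Read off the two sides, Si3-N1 forms and Si3-C6 breaks, while C6-C9 rises to a double bond and C9-N1 goes from triple to double as drawn. The step drawn here, read from left to right, is a 1,3 shift of silicon from carbon to nitrogen in alpha-silyl nitriles.

What could one foresee from the structures alone? The forecaster pictured silicon bridging C6 and N1. It reasoned that nothing else was displaced, so that the shift should pass through one transition state with no intermediate. It argued that the two cyclopropyl groups should ease the way as C6 becomes trigonal. It thought silicon a willing migrant, but it judged the loss of the silicon-carbon bond and the bending of a linear nitrile to be costly. The forecaster judged the height of the barrier from that balance. The forecaster reasoned that silicon must lean towards N1 before real bonding develops there, so that Si3-C6 should lengthen first. It expected a transition state central on the path, since the step should be roughly thermoneutral to mildly uphill and the bridged geometry should sit between the two limiting structures.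

Now to the calculation, where energies are given in electronic energy at B3LYP-D3(BJ)/def2-SVP in the gas phase and a barrier is counted from the minimum at the reactant end of the path, unless something else is named. Here by bond order is meant the Wiberg bond order in the IAO basis, by charge the IAO charge.

Where does silicon stand between C6 and N1 on the climb? Once 24% of the stretch of the path in which the bonds change lies behind, the electronic energy at B3LYP-D3(BJ)/def2-SVP in the gas phase has come to 39.6 kcal/mol above the minimum at the reactant end of the path; Si3-N1 measures 2.45 Å (bond order 0.09), Si3-C6 measures 2.26 Å (0.55).

Where does the transition state lie? The transition state lies at 40% of the stretch of the path in which the bonds change. And how do the bond changes stand there? The blind forecast that the transition state would be central holds: judged by how far the bond changes have come at the transition state, 51% on average (under 40% early, over 60% late), the transition state is central; the per cent of the stretch says where it lies on the way, which is another measure.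

What does it cost to carry Si3 over that point? The calculation offers a barrier that comes to 51.2 kcal/mol in electronic energy above the minimum at the reactant end of the path at ωB97M-V/def2-TZVP//B3LYP-D3(BJ)/def2-SVP in the gas phase. On the path itself it gives a barrier that comes to 51.7 kcal/mol in electronic energy above the minimum at the reactant end of the path at B3LYP-D3(BJ)/def2-SVP in the gas phase. The blind forecast of 32.0 kcal/mol for the barrier in electronic energy above the minimum at the reactant end of the path at B3LYP-D3(BJ)/def2-SVP in the gas phase turned out 19.7 kcal/mol too low.

And what is left of Si3-C6 on the far side of the transition state? Once 50% of the stretch of the path in which the bonds change lies behind, the electronic energy at B3LYP-D3(BJ)/def2-SVP in the gas phase has come to 45.7 kcal/mol above the minimum at the reactant end of the path; Si3-N1 measures 2.01 Å (bond order 0.48), Si3-C6 measures 2.60 Å (0.08). The path goes on beyond the point at 50% of that stretch: the energy there is still 39.3 kcal/mol above the minimum at the product end of the path. The calculation assigns the step a reaction energy of 6.4 kcal/mol in electronic energy between the minima at the two ends of the path at B3LYP-D3(BJ)/def2-SVP in the gas phase.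

How many stages does the path have? The blind forecast that the path would run in one stage holds: the path has a single stage.

Where along the path does each silicon bond reach the middle of its change? Si3-C6 is half changed at 30% of the stretch of the path in which the bonds change, and Si3-N1 is half changed at 48% of that stretch.

Do Si3-C6 and Si3-N1 change together or one after the other? The blind forecast that Si3-C6 would change before Si3-N1 along the path has the numbers leaning in its favour: they put Si3-C6 ahead, though not by enough on every measure for a firm call.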